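`CC[C@@:9]1(c2ccccc2OC)[CH2:8][C:7](=O)[O:2]1`

C9, the substituted ring carbon of `CC[C@@:9]1(c2ccccc2OC)[CH2:8][C:7](=O)[O:2]1`, carries an ethyl group and an ortho-methoxyphenyl group in addition to its bonds to O2 and C8, and it bears no hydrogen. Next to it stands C8, a methylene carbon that links C9 to C7. C7 is a carbonyl carbon: it holds a doubly bonded oxygen and a single bond to O2. The ring is four-membered, made up of C9, C8, C7 and O2. The step as drawn is `CC[C@@:9]1(c2ccccc2OC)[CH2:8][C:7](=O)[O:2]1>>CC[C:9](c1ccccc1OC)=[CH2:8].O=[C:7]=[O:2]`. As drawn, from left to right, this step is a loss of carbon dioxide from a beta-lactone ([2+2] cycloreversion to an alkene).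

The methoxy group stands on the aromatic carbon adjacent to the one bonded to C9, and its oxygen is a separate atom from the ring oxygen O2. The four groups on C9 are all different, and the drawing gives this stereocentre a defined configuration. Two bonds of the ring break: C8-C7 and C9-O2. These two bonds lie on opposite sides of the ring and share no atom. The remaining two ring bonds stay in place and change in order: C8-C9 rises to a double bond, and O2-C7 rises to a double bond. The ethyl group and the aromatic ring keep their bonds to C9, and the two hydrogens on C8 stay where they are drawn. The carbonyl oxygen likewise stays on C7.

The alkene `[CH2:8]=[C:9](CC)c1ccccc1OC` is new, with a terminal methylene end at C8; C9 now bears the ethyl group and the aromatic ring and is a stereocentre no longer. The second product, `O=[C:7]=[O:2]`, is carbon dioxide, with C7 between its two oxygens.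

Counted from the reactant at its lowest located minimum; in this class one molecule passes through the saddle point; all at B3LYP-D3(BJ)/def2-SVP, geometries and harmonic frequencies too, as an ideal gas at 298.15 K and 1 atm. A Gibbs free energy of activation adds to the electronic barrier the changes in zero-point energy, thermal enthalpy and, times minus the temperature, entropy. A correction of -1.8 kcal/mol leads from 31.2 kcal/mol in electronic energy to 29.4 kcal/mol in free energy. One molecule keeps its translation and nearly all its rotation: the entropy term alone comes to -0.3 kcal/mol. 170 reactions counted for the class: a median correction of -2.9 kcal/mol, four in five between -3.4 kcal/mol and -2.3 kcal/mol; here it lies over that range. Among these reactions a correction of -2.9 kcal/mol brought the electronic barrier to the one in free energy, within a margin of 0.6 kcal/mol, in at least four cases in five. 31.2 kcal/mol less 2.9 kcal/mol leaves 28.3 kcal/mol; computed: 29.4 kcal/mol; the gap, 1.1 kcal/mol, lies outside the margin. This step's electronic barrier is better taken from ωB97M-V/def2-TZVP, which on the same geometries gives 38.4 kcal/mol.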